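How far is the barrier of this ring closure corrected, which way, and what margin should I keep for a further reaction of its kind?

Let's begin with the groups drawn at the reacting atoms: `C[C:2](=[CH2:6])[C:1](=[OH+])/[CH:5]=[CH:4]/C(F)(F)F>>C[C+:2]1[CH2:6][C@@H:4](C(F)(F)F)[CH:5]=[C:1]1O`. The step drawn here, read from left to right, is a Nazarov cyclisation.

The reactant `[CH2:6]=[C:2](C)[C:1](=[OH+])/[CH:5]=[CH:4]/C(F)(F)F` is a cation, and its positive charge is drawn on the oxygen, which carries one hydrogen and is double-bonded to C1. C1 stands at the centre of a chain of five carbons and has an alkene arm on each side. On one side lies C2, which bears a methyl group and is double-bonded to the methylene end, C6. On the other side lies C5, which bears one hydrogen and is double-bonded to C4. C4 bears one hydrogen and the trifluoromethyl group, and the double bond C5-C4 is drawn trans.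

The two ends of the chain are C6 and C4, and they are the atoms that become joined. C6-C4 forms, and it is the one new bond of the step. C6-C2 drops to a single bond, C5-C4 drops to a single bond, and C1-C5 rises to a double bond.

The product `C[C+:2]1[CH2:6][C@@H:4](C(F)(F)F)[CH:5]=[C:1]1O` holds a new five-membered ring, closed through C6-C4. Its formal positive charge now stands on C2, which keeps the methyl group. C1 bears a neutral hydroxyl group, and C4 has become a stereocentre carrying the trifluoromethyl group.

Counted from the reactant at its lowest located minimum; in this class one molecule passes through the saddle point; all at B3LYP-D3(BJ)/def2-SVP in the gas phase, the geometries and harmonic frequencies too. Zero-point energy is what a molecule's vibrations keep at absolute zero; a barrier takes in its change from starting point to saddle point. This reaction's barrier: 17.0 kcal/mol in electronic energy, 16.0 kcal/mol with zero-point energy; the correction is -1.0 kcal/mol. Four in five of 133 counted reactions of the class show a correction from -1.0 kcal/mol to -0.5 kcal/mol, median -0.8 kcal/mol. A margin of 0.3 kcal/mol around the electronic barrier less 0.8 kcal/mol took in at least four in five of these reactions: keep it for a further reaction. 17.0 kcal/mol less 0.8 kcal/mol leaves 16.2 kcal/mol; computed: 16.0 kcal/mol; the gap, 0.2 kcal/mol, lies inside the margin.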